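`COC[N:5]=[N+:9]=[N-:4].N#C[C:1](C#N)=[CH2:8]`

Begin with the ring of five atoms that the reacting atoms form at the transition state, N5, N9, N4, C8 and C1, and with the step that holds them: `COC[N:5]=[N+:9]=[N-:4].N#C[C:1](C#N)=[CH2:8]>>COC[N:5]1[N:9]=[N:4][CH2:8][C:1]1(C#N)C#N`. The step drawn here, read from left to right, is a 1,3-dipolar cycloaddition of an azide to an alkene.

Take the left-hand partner, `COC[N:5]=[N+:9]=[N-:4]`. You have a chain of three nitrogens running N5, N9, N4, and N5 carries the methoxymethyl group. N9 bears the formal positive charge and N4 the formal negative charge. The right-hand partner is `[CH2:8]=[C:1](C#N)C#N`. Its double bond joins C1 and C8. C1 carries two cyano groups, and C8 is a methylene end.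

Read across the arrow and you see two new bonds: N5-C1 forms and N4-C8 forms. N5-N9 drops to a single bond, and C1-C8 drops to a single bond. In the drawn product a ring of five atoms stands, with N9 and N4 joined by a double bond. C1 still carries both cyano groups there, and N5 still carries the methoxymethyl group. C8 now sits between N4 and C1 as a ring methylene.

You need two conventions for the numbers on this path. Energies are given in electronic energy at B3LYP-D3(BJ)/def2-SVP in the gas phase and a barrier is counted from the complex of the two partners, unless something else is named. Bond orders are Wiberg bond orders in the IAO basis and charges are IAO charges.

Now walk the path from the reactant end with me. Put your eye on two pairs of atoms, N5 with C1 and N4 with C8. In the calculation, the point at 3% of the stretch of the path in which the bonds change has an electronic energy at B3LYP-D3(BJ)/def2-SVP in the gas phase of 6.1 kcal/mol above the complex of the two partners, with 2.58 Å for N5-C1 (bond order 0.04), 2.49 Å for N4-C8 (0.09).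

Where does the transition state lie? The transition state comes at 46% of the stretch of the path in which the bonds change. Is it early or late? Early or late is judged here by the bond orders: on average the two forming bonds have come 39% of their way at the transition state (early under 40%, late over 60%), which makes it early; the place on the way, in per cent of the stretch, is a second measure. How high is the barrier? The calculation gives a 17.7 kcal/mol barrier in electronic energy above the complex of the two partners at B3LYP-D3(BJ)/def2-SVP in the gas phase. Beside it stands a 21.5 kcal/mol barrier in electronic energy above the complex of the two partners at ωB97M-V/def2-TZVP//B3LYP-D3(BJ)/def2-SVP in the gas phase. For the profile as a whole, the path has a single stage.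

Return to N5-C1 and N4-C8 at the transition state: the point at 46% of the stretch of the path in which the bonds change has an electronic energy at B3LYP-D3(BJ)/def2-SVP in the gas phase of 17.7 kcal/mol above the complex of the two partners, with 2.24 Å for N5-C1 (bond order 0.26), 1.89 Å for N4-C8 (0.52). The point at 46% of that stretch is not the path's end: its energy stands 28.9 kcal/mol above the minimum at the product end of the path. The step shows a -11.2 kcal/mol reaction energy in electronic energy between the minima at the two ends of the path at B3LYP-D3(BJ)/def2-SVP in the gas phase.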